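Start with what sits where on the two partners, `O=S(=O)(c1ccccc1)[N:2]=[N+:9]=[N-:8]` and `C[C:7]#[CH:5]`. Along the azide chain, N2 carries the phenylsulfonyl group, N9 stands in the middle and N8 sits bare at the end. The alkyne has two different ends as well: C7 carries the methyl group and C5 carries a hydrogen. Each end of the chain can meet each end of the alkyne, and a five-membered triazole ring closes either way, with the sulfonyl group and the methyl group both kept on it. For anyone planning this reaction, the question is plain: which alkyne carbon ends up bonded to the sulfonyl-bearing nitrogen?

One path is drawn as `O=S(=O)(c1ccccc1)[N:2]=[N+:9]=[N-:8].C[C:7]#[CH:5]>>C[c:7]1[n:8][n:9][n:2](S(=O)(=O)c2ccccc2)[cH:5]1`. Here the substituted carbon goes to the terminal nitrogen: N8-C7 forms, N2-C5 forms, and the product is `Cc1cn(S(=O)(=O)c2ccccc2)nn1`. The other path is drawn as `O=S(=O)(c1ccccc1)[N:2]=[N+:9]=[N-:8].C[C:7]#[CH:5]>>C[c:7]1[n:2](S(=O)(=O)c2ccccc2)[n:9][n:8][cH:5]1`. Here the substituted carbon goes to the substituted nitrogen: N2-C7 forms, N8-C5 forms, and the product is `C[c:7]1[cH:5][n:8][n:9][n:2]1S(=O)(=O)c1ccccc1`. In that product C7 is bonded directly to N2. In the rival product C5 stands between C7 and N2.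

The forecaster reasoned that the sulfonyl group would make the azide strongly electron-poor and leave N8 as the best acceptor site. The methyl group on C7 was thought to push the largest filled-orbital coefficient onto C5. The forecaster argued that matching the best acceptor with the best donor would bond N8 to C5 and N2 to C7. The methyl group would then stand next to the sulfonyl-bearing N2, and the forecaster thought that this would count against that path. The forecaster judged that a methyl group would be too small to undo the matching of sites. The forecaster expected that the substituted carbon at substituted nitrogen path would have the lower barrier, and it guessed the size of the gap.

Unless something else is named, an energy here is an electronic energy at ωB97M-V/def2-TZVP on geometries from B3LYP-D3(BJ)/def2-SVP in the gas phase and a barrier is counted from the separated molecules. On the two barriers, the blind forecast that the substituted carbon at substituted nitrogen path would have the lower barrier holds: the barrier in electronic energy above the separated molecules at ωB97M-V/def2-TZVP//B3LYP-D3(BJ)/def2-SVP in the gas phase on the substituted carbon at terminal nitrogen path, 20.4 kcal/mol, is higher than that on the substituted carbon at substituted nitrogen path, 19.2 kcal/mol. The blind forecast of 2.0 kcal/mol for the gap by which the substituted carbon at substituted nitrogen path would lie below the other, both barriers taken in electronic energy above the separated molecules at ωB97M-V/def2-TZVP//B3LYP-D3(BJ)/def2-SVP in the gas phase, came out 0.8 kcal/mol too large, which counts as a hit. In the calculation, the substituted carbon at substituted nitrogen path is favoured over the substituted carbon at terminal nitrogen path, of the paths computed, and the barrier in electronic energy above the separated molecules at ωB97M-V/def2-TZVP//B3LYP-D3(BJ)/def2-SVP in the gas phase of the substituted carbon at terminal nitrogen path lies 1.2 kcal/mol above that of the substituted carbon at substituted nitrogen path.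

Now to the structures behind those barriers. In each path the reacting atoms form a ring of five atoms at the transition state. By bond order is meant the Wiberg bond order in the IAO basis, at B3LYP-D3(BJ)/def2-SVP. The optimised structure of one saddle point has 2.16 Å for N2-C5 and 2.21 Å for N8-C7 at the transition state of the substituted carbon at terminal nitrogen path, and N2-C5 and N8-C7 are about equally far along at the transition state of the substituted carbon at terminal nitrogen path. Its rival has 2.28 Å for N2-C7 and 2.09 Å for N8-C5 at the transition state of the substituted carbon at substituted nitrogen path.

How far have the new bonds come at these two points? The mean share of their change in bond order that the two forming bonds have made at the transition state of the substituted carbon at substituted nitrogen path, 22%, and that at the transition state of the substituted carbon at terminal nitrogen path, 23%, are about the same. As for the position along the path, the transition state is early in both paths. How evenly do the two new bonds grow within each saddle point? The synchronicity at the transition state of the substituted carbon at terminal nitrogen path, 0.98, is larger than that at the transition state of the substituted carbon at substituted nitrogen path, 0.83.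

What of the two triazoles at the far end of each path? The reaction energy in electronic energy between the separate, relaxed molecules of the two sides at ωB97M-V/def2-TZVP//B3LYP-D3(BJ)/def2-SVP in the gas phase on the substituted carbon at substituted nitrogen path, -65.0 kcal/mol, and that on the substituted carbon at terminal nitrogen path, -65.5 kcal/mol, are about the same. A chemist weighing the gap will also want a second pair of barriers: the barrier in electronic energy above the separated molecules at B3LYP-D3(BJ)/def2-SVP in the gas phase on the substituted carbon at substituted nitrogen path, 12.7 kcal/mol, is lower than that on the substituted carbon at terminal nitrogen path, 14.7 kcal/mol.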